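`COc1ccc([C:6]([CH:8]=[CH2:1])=[CH2:4])cc1.N#C[C:5]#[CH:7]>>COc1ccc([C:6]2=[CH:8][CH2:1][C:5](C#N)=[CH:7][CH2:4]2)cc1`

`C[C:6]([CH:8]=[CH2:1])=[CH2:4].N#C[C:5]#[CH:7]>>C[C:6]1=[CH:8][CH2:1][C:5](C#N)=[CH:7][CH2:4]1`

Each of the two reactions drawn here, read from left to right, is a Diels-Alder reaction with an alkyne as the dienophile.

The 4-methoxyphenyl member and the methyl member share the same alkyne partner, in which a carbon-carbon triple bond joins C5 and C7; C7 carries a hydrogen atom and C5 carries a cyano group. Each member also has a conjugated diene, a four-carbon chain running C1, C8, C6, C4, with double bonds at C1-C8 and C6-C4 and methylene ends at C1 and C4. In both reactions, two bonds form: C1-C5 and C4-C7. No bond breaks outright, and every atom keeps its drawn neighbours. As drawn, C1-C8 and C6-C4 each drop to a single bond, C8-C6 rises to a double bond, and C5-C7 passes from triple to double.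

The one group that is changed stands on C6. In the 4-methoxyphenyl member it is a benzene ring with a methoxy group opposite its link to C6; in the methyl member it is a methyl group. C6 is an inner carbon of the diene and forms no new bond to the alkyne. It is directly bonded to C4, which takes up the new bond C4-C7.

Each product is a six-membered carbocycle with the ring sequence C6, C8, C1, C5, C7, C4, ring double bonds at C8-C6 and C5-C7, and methylene carbons at C1 and C4. The cyano group remains on C5, directly across the ring from C6, and C6 bears the varied group.

For either member a barrier is the height above the separated molecules; every barrier below is computed at B3LYP-D3(BJ)/def2-SVP in the gas phase; which barrier is the lower is said only for gaps over 1.0 kcal/mol; no structure is optimised anew for the other kind of energy: geometries and harmonic frequencies are those of B3LYP-D3(BJ)/def2-SVP; for the free energies every molecule counts as an ideal gas at 1 atm and 298.15 K; two freely moving molecules have become one body at the saddle point, which trades translation and rotation for vibration, and the free energy counts this trade where the electronic energy does not.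

In electronic energy one finds a barrier of 10.1 kcal/mol for the 4-methoxyphenyl member and of 13.3 kcal/mol for the methyl member: the two lie 3.2 kcal/mol apart, and the 4-methoxyphenyl member has the lower barrier.

In free energy, the 4-methoxyphenyl member has a barrier of 22.0 kcal/mol and the methyl member one of 24.6 kcal/mol; between the two lies a gap of 2.6 kcal/mol, the 4-methoxyphenyl member being the lower.

Between electronic energy and free energy the two barriers move by +11.9 kcal/mol (the 4-methoxyphenyl member) and +11.3 kcal/mol (the methyl member): the gap (the methyl member's barrier less the 4-methoxyphenyl member's) goes from +3.2 kcal/mol to +2.6 kcal/mol and so moves by 0.6 kcal/mol.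

Across 215 counted pairs of 239 reactions in this class, a gap moves by 0.4 kcal/mol in the median where a barrier moves by 12.5 kcal/mol (sizes alone), and by 0.7 kcal/mol or less in eight pairs of ten; 138 of the pairs have a gap that is called in electronic energy: in free energy the order is kept in 126 of these, turned round in none and too close to call in 12; the class's count takes in this pair too.

With a further pair of the class in view, the gap in free energy is usually found within 0.7 kcal/mol of the gap in electronic energy; against a gap's 0.4 kcal/mol, a barrier's own median move is 12.5 kcal/mol: twice as much or more; none of these numbers says how accurate the harmonic treatment is.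

This pair's own move of the gap, 0.6 kcal/mol, lies within the 0.7 kcal/mol that covers eight cases of ten; and the order stands: the lower barrier is the 4-methoxyphenyl member's in electronic energy and in free energy.

How often such an estimate holds was counted on some computed cases of the class; for further cases it may hold less often.

Outside that comparison, on the same geometries, the more reliable ωB97M-V/def2-TZVP gives electronic barriers of 17.9 kcal/mol for the 4-methoxyphenyl member and 19.9 kcal/mol for the methyl member.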